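Let us begin at the reactant end of the path, where every bond stands as drawn on the board, and write the step out in full: `C/[N+:1]([O-:9])=[CH:7]/c1cccs1.CO[CH:3]=[CH2:4]>>CO[C@H:3]1[C@@H:7](c2cccs2)[N:1](C)[O:9][CH2:4]1`. The step drawn here, read from left to right, is a 1,3-dipolar cycloaddition of a nitrone to an alkene.

We take the left-hand side atom by atom. In the nitrone, N1 carries a methyl group and a formal positive charge. It is singly bonded to O9, which carries a formal negative charge, and doubly bonded to C7. C7 holds one hydrogen and the thiophene ring, attached through the ring carbon next to sulfur. In the alkene, C3 holds one hydrogen and the methoxy group and is doubly bonded to C4, a methylene end.

Now the right-hand side. Two bonds form: C7-C3 and O9-C4. N1, C7, C3, C4 and O9 now make up a ring of five atoms, and the N1-O9 link of the nitrone is part of it. C7-N1 drops to a single bond, and C3-C4 drops to a single bond. The formal charges on N1 and O9 are gone from the drawing. The methyl group stays on N1, the thiophene ring on C7 and the methoxy group on C3, and both C3 and C7 are drawn as stereocentres. The path we follow here is the exo one, with the methoxy group as the reference.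

All of this can be read off the drawing. What the drawing leaves open is the energy along the way and the timing of the two new bonds, and we ask about these as we reach them. For the numbers, we need our conventions. Unless something else is named, an energy here is an electronic energy at B3LYP-D3(BJ)/def2-SVP in the gas phase and a barrier is counted from the complex of the two partners. Bond orders are Wiberg bond orders in the IAO basis.

To read the path, we keep our eyes on the pair C7 and C3 and on the pair O9 and C4. 23% of the way along the stretch of the path in which the bonds change, the electronic energy at B3LYP-D3(BJ)/def2-SVP in the gas phase lies 18.1 kcal/mol above the complex of the two partners; C7-C3 measures 2.45 Å (bond order 0.13), O9-C4 measures 2.26 Å (0.15).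

Where does the transition state lie? The transition state comes at 53% of the stretch of the path in which the bonds change. Judged by how far the bond changes have come at the transition state, 47% on average (under 40% early, over 60% late), the transition state is central; the per cent of the stretch says where it lies on the way, which is another measure. The saddle point carries a barrier that comes to 27.0 kcal/mol in electronic energy above the complex of the two partners at B3LYP-D3(BJ)/def2-SVP in the gas phase. Beside it we set a barrier that comes to 30.0 kcal/mol in electronic energy above the complex of the two partners at ωB97M-V/def2-TZVP//B3LYP-D3(BJ)/def2-SVP in the gas phase.

Do O9-C4 and C7-C3 change together, or one after the other? Along the path O9-C4 and C7-C3 change together. O9-C4 has made half of its change by 54% of the stretch of the path in which the bonds change; C7-C3 has made half of its change by 56% of that stretch. Along the path the bonds change in one stage.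

Now we return to the same two pairs of atoms, C7 and C3, O9 and C4. 73% of the way along the stretch of the path in which the bonds change, the electronic energy at B3LYP-D3(BJ)/def2-SVP in the gas phase lies 20.2 kcal/mol above the complex of the two partners; C7-C3 measures 1.91 Å (bond order 0.68), O9-C4 measures 1.77 Å (0.72). At 73% of that stretch the path is not yet at its end: the energy there lies 27.0 kcal/mol above the minimum at the product end of the path. For the step as drawn, the calculation gives a reaction energy of -6.8 kcal/mol in electronic energy between the minima at the two ends of the path at B3LYP-D3(BJ)/def2-SVP in the gas phase.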